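The step as drawn is `O=[c:2]1[o:8][n:6][c:5]([CH2:4]c2ccccc2F)[o:9]1>>O=[C:2]=[O:8].Fc1ccccc1[CH2:4][N:6]=[C:5]=[O:9]`. On the ring carbon C5 sits a methylene group, C4, and C4 in turn bears a phenyl ring with fluorine on the carbon next to the point of attachment. The step drawn here, read from left to right, is a loss of carbon dioxide from a dioxazolone to an isocyanate (the Lossen type). The reactant, `O=[c:2]1[o:8][n:6][c:5]([CH2:4]c2ccccc2F)[o:9]1`, is a five-membered ring of C2, O8, N6, C5 and O9. C2 is a carbonyl carbon, with an exocyclic oxygen beside its ring bonds to O8 and O9. N6 carries no substituent outside the ring and is bonded to O8. On the product side stand two separate molecules: carbon dioxide, `O=[C:2]=[O:8]`, made up of C2, O8 and the exocyclic oxygen, and the isocyanate `[O:9]=[C:5]=[N:6][CH2:4]c1ccccc1F`, in which the fluorinated benzyl fragment is attached through C4 to N6. One bond is new: C4-N6 forms. Three bonds are gone: C4-C5 breaks, N6-O8 breaks and C2-O9 breaks. C4 passes from C5 to N6. In carbon dioxide, O8-C2 rises to a double bond. In the isocyanate, C5-O9 rises to a double bond, and C5 is the carbon between N6 and O9. The geometries come from B3LYP-D3(BJ)/def2-SVP and stay the same at both levels; the energies are electronic, in the gas phase; reaction energies are differences between the separate, relaxed molecules of the two sides. This step's reaction energy reads -37.9 kcal/mol at M06-2X/def2-TZVP and -35.8 kcal/mol at ωB97M-V/def2-TZVP; that is a shift of +2.1 kcal/mol. In this class, with 256 steps counted, the shift has its median at +1.6 kcal/mol; +1.4 kcal/mol to +1.9 kcal/mol holds eight of ten; this step, one of those counted, lies over that span. Given a further step of the class, the estimate of the reaction energy at ωB97M-V/def2-TZVP is the value at M06-2X/def2-TZVP plus 1.6 kcal/mol, with a margin of 0.3 kcal/mol, that span's farthest reach from its median; it is the shift's spread that the margin measures: how near either level comes to the true value is another matter. Applied to this step, the rule turns -37.9 kcal/mol into -36.3 kcal/mol (plus 1.6 kcal/mol), against -35.8 kcal/mol at ωB97M-V/def2-TZVP; the difference, 0.5 kcal/mol, is outside the margin.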